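Four atoms carry the interest in this case, and all four can be read off the drawn molecules. In `CC[C:7]#[N+:1][N-:3]C` an ethyl group sits on C7 and a methyl group sits on N3. N1 stands between these two termini and carries the positive formal charge, while N3 carries the negative one. In `COC[C:6](C)=[CH2:5]` the alkene carbon C6 bears a methyl group and a methoxymethyl group, whereas C5 is a bare methylene end. The two molecules can meet in two orientations, and each closes a five-membered ring.

Two bonds form on each path. The path called substituted carbon at nitrogen is drawn `CC[C:7]#[N+:1][N-:3]C.COC[C:6](C)=[CH2:5]>>CC[C:7]1=[N:1][N:3](C)[C@:6](C)(COC)[CH2:5]1`. Here C7-C5 forms and N3-C6 forms, and the ring of `CC[C:7]1=[N:1][N:3](C)[C@:6](C)(COC)[CH2:5]1` closes. On the path called substituted carbon at carbon, C7-C6 forms and N3-C5 forms, and the ring of `CC[C:7]1=[N:1][N:3](C)[CH2:5][C@:6]1(C)COC` closes. In both, the alkene bond C5-C6 drops to a single bond in the same step. C7-N1 is drawn triple in the starting molecule and double in each product. The two paths therefore differ only in which alkene carbon meets which terminus.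

The forecaster reasoned that the alkyl and ether-bearing groups would push density away from C6 toward C5. The forecaster argued that the large orbital lobes on C7 and C5 would pair these two atoms and would leave N3 for C6. The forecaster reasoned that the new bond at the substituted carbon would sit best at N3 with its small methyl group and worst at C7 with its ethyl group. The forecaster expected that the substituted carbon at nitrogen path would have the lower barrier. The forecaster judged that weak polarization of the alkene would limit the gap between the two paths.

Throughout what comes, the level is ωB97M-V/def2-TZVP//B3LYP-D3(BJ)/def2-SVP in the gas phase, the energies are given in electronic energy and a barrier is counted from the separated molecules, unless something else is named. In the calculation, on the choice of orientation, the blind forecast that the substituted carbon at nitrogen path would have the lower barrier holds: the barrier in electronic energy above the separated molecules at ωB97M-V/def2-TZVP//B3LYP-D3(BJ)/def2-SVP in the gas phase on the substituted carbon at carbon path, 7.3 kcal/mol, is higher than that on the substituted carbon at nitrogen path, 5.5 kcal/mol. As for the size of the separation, the blind forecast of 3.0 kcal/mol for the gap by which the substituted carbon at nitrogen path would lie below the other, both barriers taken in electronic energy above the separated molecules at ωB97M-V/def2-TZVP//B3LYP-D3(BJ)/def2-SVP in the gas phase, came out 1.2 kcal/mol too large, which counts as a hit.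

Each path passes through a transition state in which the reacting atoms form a ring of five atoms. By bond order is meant the Wiberg bond order in the IAO basis, by charge the IAO charge, at B3LYP-D3(BJ)/def2-SVP. The optimised structure on one side shows C7-C5 at 2.32 Å and N3-C6 at 2.50 Å at the transition state of the substituted carbon at nitrogen path. Its counterpart has C7-C6 at 2.36 Å and N3-C5 at 2.37 Å at the transition state of the substituted carbon at carbon path, and C7-C6 and N3-C5 are about equally far along at the transition state of the substituted carbon at carbon path. On the position of these saddle points along the paths, the transition state is early in both paths.

Setting the two barriers directly side by side, the barrier in electronic energy above the separated molecules at ωB97M-V/def2-TZVP//B3LYP-D3(BJ)/def2-SVP in the gas phase of the substituted carbon at carbon path lies 1.8 kcal/mol above that of the substituted carbon at nitrogen path. In the calculation, the substituted carbon at nitrogen path is favoured over the substituted carbon at carbon path, of the paths computed.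

What do the two saddle points look like in terms of charge? At the carbon terminus, the charge on C7 at the transition state of the substituted carbon at nitrogen path, 0.03 e, and that at the transition state of the substituted carbon at carbon path, 0.01 e, are about the same. At the nitrogen terminus, the charge on N3 at the transition state of the substituted carbon at carbon path, -0.21 e, is more positive than that at the transition state of the substituted carbon at nitrogen path, -0.25 e. The alkene carbons carry -0.32 e on C5 at the transition state of the substituted carbon at nitrogen path and 0.02 e on C6. Their counterparts are -0.29 e on C5 at the transition state of the substituted carbon at carbon path and -0.02 e on C6.

At the product end of each path, the reaction energy in electronic energy between the separate, relaxed molecules of the two sides at ωB97M-V/def2-TZVP//B3LYP-D3(BJ)/def2-SVP in the gas phase on the substituted carbon at nitrogen path, -70.5 kcal/mol, and that on the substituted carbon at carbon path, -70.8 kcal/mol, are about the same. The method behind the geometries supplies a second pair of barriers: the barrier in electronic energy above the separated molecules at B3LYP-D3(BJ)/def2-SVP in the gas phase on the substituted carbon at carbon path, 3.7 kcal/mol, is higher than that on the substituted carbon at nitrogen path, 1.6 kcal/mol.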